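`CC(C)(C)[C:8]#[N+:1][CH2-:6].Br[C:5]#[CH:9]`

Look at the two partners before you touch an energy. On the left you have a tert-butyl group on C8, and C8 is joined by a triple bond to N1, which carries the methylene end C6. On the right, a bromine sits on C5 and a hydrogen on C9, with a triple bond between those two carbons. Written out, the reaction is `CC(C)(C)[C:8]#[N+:1][CH2-:6].Br[C:5]#[CH:9]>>CC(C)(C)[C:8]1=[N:1][CH2:6][CH:9]=[C:5]1Br`. As drawn, from left to right, this step is a 1,3-dipolar cycloaddition of a nitrile ylide to an alkyne.

What has to happen? Two bonds form: C8-C5 and C6-C9. Count C8, N1, C6, C9 and C5 in the product and you have a five-membered ring. C8-N1 and C5-C9 are each triple in the reactants and double in the ring, with the bromine still on C5.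

Where do the structures come from? The saddle point and the minima on both sides were optimised at B3LYP-D3(BJ)/def2-SVP, and every other level you meet here is a single point on those structures. So two questions stand open. What does each other level do to the barrier? And how high is the barrier at each of them?

A word on the convention: unless something else is named, barriers are counted from the separated molecules and given in electronic energy, in the gas phase, at B3LYP-D3(BJ)/def2-SVP.

Begin with the dispersion term: at B3LYP-D3(BJ)/def2-SVP, in electronic energy, the D3(BJ) dispersion term lowers the barrier, counted from the separated molecules, by 6.7 kcal/mol. What does a change of basis set do? From B3LYP-D3(BJ)/def2-SVP to B3LYP-D3(BJ)/6-31G(d)//B3LYP-D3(BJ)/def2-SVP the barrier, counted from the separated molecules, falls by 1.3 kcal/mol; both barriers are in electronic energy in the gas phase. And a change of functional and basis set alike? From B3LYP-D3(BJ)/def2-SVP to M06-2X/6-31G(d)//B3LYP-D3(BJ)/def2-SVP the barrier, counted from the separated molecules, rises by 1.5 kcal/mol; both barriers are in electronic energy in the gas phase.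

Now the barriers themselves, in that order. Your starting point is the step with a barrier that comes to 2.7 kcal/mol above the separated molecules, in electronic energy at B3LYP-D3(BJ)/def2-SVP in the gas phase. Take the dispersion term away and the step has a barrier that comes to 9.4 kcal/mol above the separated molecules, in electronic energy at B3LYP/def2-SVP//B3LYP-D3(BJ)/def2-SVP in the gas phase. With the other basis set you read a barrier that comes to 1.4 kcal/mol above the separated molecules, in electronic energy at B3LYP-D3(BJ)/6-31G(d)//B3LYP-D3(BJ)/def2-SVP in the gas phase, and the same saddle point also carries a barrier that comes to 6.7 kcal/mol above the complex of the two partners, in electronic energy at B3LYP-D3(BJ)/6-31G(d)//B3LYP-D3(BJ)/def2-SVP in the gas phase. Keep basis-set superposition in mind: with a double-zeta basis, partners that sit close use each other's basis functions, so the complex and the saddle point both come out a few kcal/mol too low relative to the separated molecules. The remaining level gives the step a barrier that comes to 4.2 kcal/mol above the separated molecules, in electronic energy at M06-2X/6-31G(d)//B3LYP-D3(BJ)/def2-SVP in the gas phase.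

What about the product side? The step has a -99.2 kcal/mol reaction energy between the separate, relaxed molecules of the two sides, in electronic energy at B3LYP-D3(BJ)/def2-SVP in the gas phase, and next to it stands a -91.0 kcal/mol reaction energy between the separate, relaxed molecules of the two sides, in electronic energy at B3LYP/def2-SVP//B3LYP-D3(BJ)/def2-SVP in the gas phase. For the two remaining levels, you find a -103.7 kcal/mol reaction energy between the separate, relaxed molecules of the two sides, in electronic energy at B3LYP-D3(BJ)/6-31G(d)//B3LYP-D3(BJ)/def2-SVP in the gas phase and a -105.8 kcal/mol reaction energy between the separate, relaxed molecules of the two sides, in electronic energy at M06-2X/6-31G(d)//B3LYP-D3(BJ)/def2-SVP in the gas phase.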